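`C[N+:7](C)([O-:9])[CH2:1][C:5]#[C:3]c1ccco1`

In this reaction C3-O9 has to be made and C1-N7 has to be broken: `C[N+:7](C)([O-:9])[CH2:1][C:5]#[C:3]c1ccco1>>C[N:7](C)[O:9][C:3](c1ccco1)=[C:5]=[CH2:1]`. As drawn, from left to right, this step is a [2,3] shift of propargylamine N-oxides to O-allenyl hydroxylamines. The molecule on the left is an amine N-oxide. N7 carries two methyl groups, the oxygen O9 and the methylene carbon C1, and it bears a formal positive charge opposite a formal negative charge on O9. C1 is joined to C5, and C5 is joined to C3 by a triple bond. C3 carries the furan ring, bonded through the ring carbon next to the ring oxygen. The molecule on the right is an O-allenyl hydroxylamine with no formal charges. N7 holds the two methyl groups and O9, and nothing else. O9 stands between N7 and C3. C3 has carbon partners alone on the left; on the right it holds O9 beside the furan ring. C1 has N7 and C5 as partners on the left; on the right C5 is its one partner apart from its hydrogens, and it is a methylene end. C1-C5 rises to a double bond, and C3-C5 drops to a double bond. C3, C5 and C1 now stand in a row as an allene, with C5 in the middle. The comparison is of electronic energies in the gas phase; both levels are run on one set of geometries, from B3LYP-D3(BJ)/def2-SVP; each reaction energy is taken between the reactant and the product, each at its lowest located minimum. For this step the calculation gives a reaction energy of -19.2 kcal/mol at B3LYP/def2-SVP and of -18.1 kcal/mol at B3LYP-D3(BJ)/def2-SVP; that is a shift of +1.1 kcal/mol. Among the 36 steps counted for this class, the median shift is +2.6 kcal/mol and eight of ten fall between +0.5 kcal/mol and +3.1 kcal/mol; this step, one of those counted, lies inside that span. With a further step of this class in hand, the estimate of the reaction energy at B3LYP-D3(BJ)/def2-SVP is the value at B3LYP/def2-SVP plus 2.6 kcal/mol; 2.1 kcal/mol is the margin (how far that span reaches from its median); what the margin covers is the shift's spread among the counted steps, not the error of either level; a margin of more than half the median (2.1 kcal/mol on 2.6 kcal/mol) leaves the sign of the shift settled in eight cases of ten and its size open between +0.5 kcal/mol and +3.1 kcal/mol: what carries over is which way, not how far. Applied to this step, the rule turns -19.2 kcal/mol into -16.6 kcal/mol (plus 2.6 kcal/mol); the calculation at B3LYP-D3(BJ)/def2-SVP has -18.1 kcal/mol, a gap of 1.5 kcal/mol, inside the margin; if the 2.6 kcal/mol is left out, the gap comes to 1.1 kcal/mol, which is less: this step fares better without the rule. B3LYP-D3(BJ)/def2-SVP puts this step's reaction energy too low: on the same geometries ωB97M-V/def2-TZVP gives -12.8 kcal/mol.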